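The drawing to read is `Cc1ccc2nc(NC(=O)Nc3cccc(-c4nccn4-c4ccnc(N(C[C@H](C)O)[C:2](=[O:8])[O:4][C:9](C)(C)[CH3:1])n4)c3)sc2c1>>Cc1ccc2nc(NC(=O)Nc3cccc(-c4nccn4-c4ccnc(N(C[C@H](C)O)[C:2]([OH:8])=[O:4])n4)c3)sc2c1.C[C:9](C)=[CH2:1]`. On the left, C2 is a carbonyl carbon with three neighbours: O8 by a double bond, O4 by a single bond, and a nitrogen. That nitrogen also carries a pyrimidine ring and a short chain with a hydroxyl group. The rest of the molecule, with its urea and its benzothiazole, is joined to the pyrimidine through an imidazole and a benzene ring. O4 carries C9, a tertiary carbon with three methyl groups. C1 is the carbon of one of these methyl groups, and H1 is one of its hydrogens.

Now compare the two sides. H1 sits on C1 in the reactant and on O8 in the product, so the O8-H1 bond forms and the C1-H1 bond breaks. The O4-C9 bond breaks too, and C9 leaves with its methyl groups as a separate molecule. C2-O8 falls to a single bond, C2-O4 rises to a double bond, and C9-C1 turns into a double bond. The drawing shows a loss of isobutene from a tert-butyl carbamate.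

All of this happens in one step, which leaves some plain questions. How far apart are O4 and C9 at the saddle? Where does H1 sit between C1 and O8?

For comparison, the computation shows an O4-C9 separation of 1.49 Å at the path's reactant end and a C1-H1 distance of 1.09 Å at the path's start. At the transition state, the optimised structure shows 1.50 Å for O8-H1 and 2.38 Å for O4-C9 and 1.21 Å for C1-H1 at the saddle. For scale, the computed product has O8-H1 of length 0.98 Å in the path's last minimum.

Distances give only part of the answer, and a chemist also wants to know how much bonding is present in each of these links. A word on the scale: the Wiberg bond orders were computed with GFN2-xTB. Here, a bond order of 0.12 for O4-C9 at the saddle point. That figure belongs beside the other bond that breaks, and the reading for it is a bond order of 0.60 for C1-H1. For the bond that forms, the computed value is a bond order of 0.22 for O8-H1.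

What about the carbonyl carbon, where one link is drawn double and the other single in the reactant? The structure has a bond order of 1.39 for C2-O8 at the transition state and a bond order of 1.42 for C2-O4. On the side of the departing molecule, the calculated value is a bond order of 1.35 for C9-C1.

That leaves the cost of the step and where it finishes. One note on the energies: the zero is the reactant-side minimum, with gas-phase electronic energy. Both energies and geometries were computed with OrbMol v2, a neural network potential. The potential imitates ωB97M-V/def2-TZVPD. Every electronic energy includes a correction from a small network trained on similar steps at the potential's target DFT level. How high is the climb to this saddle point? The computed figure is a 33.6 kcal/mol barrier. And where do the products lie? The step closes with a 7.3 kcal/mol reaction energy, from start to end of the path, where the products stay together as one complex. The barrier is that of a single starting conformer. Electronic energies include no zero-point energy, while a hydrogen moves in this step. Not drawn is a hydrogen bond at all three points, from a hydrogen on nitrogen to O4.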